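`C/[N:7]=[N:1]/[C:6](N)=[O:2]`

Student: If a paper quotes one barrier for this ring closure, how high is that barrier at the other levels?

Tutor: Begin with the ring of atoms in which the bonds change: N7, N1, C6 and O2, which make up a ring of four atoms at the saddle point. The reactant `C/[N:7]=[N:1]/[C:6](N)=[O:2]` is an open chain. A methyl group sits on N7, N7 is doubly bonded to N1, N1 is singly bonded to C6, and C6 carries an amino group and the doubly bonded O2. The product is `C[n:7]1[o:2][c:6](N)[n:1]1`. To get there, N7-O2 forms, and that is the only new bond. Around it, N1-N7 drops to a single bond, C6-N1 rises to a double bond, and C6-O2 drops to a single bond. The methyl and amino groups stay where they are.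

Now the questions. How high is the saddle point above the open chain? What does each other level give for that same height, and what does the dispersion term contribute?

Before any energy, the convention: what follows is electronic energy at B3LYP-D3(BJ)/def2-SVP in the gas phase wherever nothing else is named, with each barrier counted from the minimum at the reactant end of the path. The saddle point and the minima on both sides were optimised there, and every other level is a single point on those structures.

For the climb to the closing ring, with the saddle point and the minima on both sides kept as optimised at B3LYP-D3(BJ)/def2-SVP, the barrier in electronic energy above the minimum at the reactant end of the path in the gas phase comes to 60.0 kcal/mol at B3LYP-D3(BJ)/def2-SVP, 60.1 kcal/mol at B3LYP/def2-SVP, 64.1 kcal/mol at M06-2X/def2-TZVP and 60.8 kcal/mol at ωB97M-V/def2-TZVP.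

The reaction energies come next. At the geometry's own level the closure has a 50.1 kcal/mol reaction energy in electronic energy between the minima at the two ends of the path at B3LYP-D3(BJ)/def2-SVP in the gas phase. Leaving out the dispersion term gives a 50.2 kcal/mol reaction energy in electronic energy between the minima at the two ends of the path at B3LYP/def2-SVP//B3LYP-D3(BJ)/def2-SVP in the gas phase. The next level yields a 47.3 kcal/mol reaction energy in electronic energy between the minima at the two ends of the path at M06-2X/def2-TZVP//B3LYP-D3(BJ)/def2-SVP in the gas phase. The remaining level yields a 46.5 kcal/mol reaction energy in electronic energy between the minima at the two ends of the path at ωB97M-V/def2-TZVP//B3LYP-D3(BJ)/def2-SVP in the gas phase.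

Then the shifts of the barrier, in the same order of levels. As for dispersion, at B3LYP-D3(BJ)/def2-SVP, in electronic energy, the D3(BJ) dispersion term moves the barrier, counted from the minimum at the reactant end of the path, by 0.2 kcal/mol, which counts as about the same. In electronic energy in the gas phase, the change from B3LYP-D3(BJ)/def2-SVP to M06-2X/def2-TZVP//B3LYP-D3(BJ)/def2-SVP raises the barrier, counted from the minimum at the reactant end of the path, by 4.1 kcal/mol. In electronic energy in the gas phase, the change from B3LYP-D3(BJ)/def2-SVP to ωB97M-V/def2-TZVP//B3LYP-D3(BJ)/def2-SVP moves the barrier, counted from the minimum at the reactant end of the path, by 0.8 kcal/mol, which counts as about the same.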